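Four bonds are at stake in `C[c:1]1nc[cH:2][n:5][n:3]1.COB(OC)[C:6]#[CH:9]>>COB(OC)[c:6]1[c:1](C)nc[cH:2][cH:9]1.[N:5]#[N:3]`: C1-C6 and C2-C9 form, C1-N3 and N5-C2 break. C1 carries the methyl group of the six-membered ring, and C6 carries the boron with its two methoxy groups. N3 and N5 stand next to each other in that ring and leave it as `N#N`, and the new ring comes out in `COB(OC)c1cccnc1C`. As drawn, from left to right, this step is a Diels-Alder reaction of a triazine or pyridazine with an alkyne in which dinitrogen leaves in the same kinetic step. From the saddle point the path followed at this level leads down to the aromatic ring and dinitrogen and passes the bicyclic adduct's geometry without stopping at a minimum.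

Before any number, what has to be known? Where was this saddle point found? It and the minima on both sides were optimised at B3LYP-D3(BJ)/def2-SVP, and each other level here is a single point on those geometries. How high is the barrier at each level? How far does it differ from one level to the next? And what of the reaction energy? The level is B3LYP-D3(BJ)/def2-SVP in the gas phase, the energies are given in electronic energy and a barrier is counted from the separated molecules, unless something else is named.

Start with the shifts, and with the basis set alone: from B3LYP-D3(BJ)/def2-SVP to B3LYP-D3(BJ)/def2-TZVP//B3LYP-D3(BJ)/def2-SVP the barrier, counted from the separated molecules, rises by 4.3 kcal/mol; both barriers are in electronic energy in the gas phase. A sceptic wants the next level as well, where the functional and the basis set both differ: from B3LYP-D3(BJ)/def2-SVP to M06-2X/6-31G(d)//B3LYP-D3(BJ)/def2-SVP the barrier, counted from the separated molecules, rises by 1.3 kcal/mol; both barriers are in electronic energy in the gas phase. That leaves the third single point, again with both changed: from B3LYP-D3(BJ)/def2-SVP to ωB97X-D/def2-TZVP//B3LYP-D3(BJ)/def2-SVP the barrier, counted from the separated molecules, rises by 7.0 kcal/mol; both barriers are in electronic energy in the gas phase.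

Shifts alone leave the barrier itself open, so what does each level give? The step starts from a barrier of 15.8 kcal/mol in electronic energy above the separated molecules at B3LYP-D3(BJ)/def2-SVP in the gas phase. The same structures then carry a barrier of 20.1 kcal/mol in electronic energy above the separated molecules at B3LYP-D3(BJ)/def2-TZVP//B3LYP-D3(BJ)/def2-SVP in the gas phase. Next stands a barrier of 17.1 kcal/mol in electronic energy above the separated molecules at M06-2X/6-31G(d)//B3LYP-D3(BJ)/def2-SVP in the gas phase. The third single point brings a barrier of 22.8 kcal/mol in electronic energy above the separated molecules at ωB97X-D/def2-TZVP//B3LYP-D3(BJ)/def2-SVP in the gas phase.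

What about the other end of the path, the new ring and dinitrogen? The step starts here from a reaction energy of -90.4 kcal/mol in electronic energy between the separate, relaxed molecules of the two sides at B3LYP-D3(BJ)/def2-SVP in the gas phase. The first single point brings a reaction energy of -89.2 kcal/mol in electronic energy between the separate, relaxed molecules of the two sides at B3LYP-D3(BJ)/def2-TZVP//B3LYP-D3(BJ)/def2-SVP in the gas phase. Next stands a reaction energy of -92.5 kcal/mol in electronic energy between the separate, relaxed molecules of the two sides at M06-2X/6-31G(d)//B3LYP-D3(BJ)/def2-SVP in the gas phase. The third single point closes the list with a reaction energy of -91.8 kcal/mol in electronic energy between the separate, relaxed molecules of the two sides at ωB97X-D/def2-TZVP//B3LYP-D3(BJ)/def2-SVP in the gas phase.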